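`CC(=O)[CH:4]=[N+:5]=[N-:2].CC[C:3](C)=[CH2:1]`

The diazo carbon C4 of `CC(=O)[CH:4]=[N+:5]=[N-:2]` bears one hydrogen and an acetyl group, whose carbonyl carbon is bonded directly to C4. Next to C4 stands N5, the central nitrogen with the formal positive charge, and beyond it lies the terminal N2 with the formal negative charge. The other reactant, `CC[C:3](C)=[CH2:1]`, is an alkene with two different ends: C1 is a methylene end with two hydrogens, and C3 carries a methyl group and an ethyl group and no hydrogen. Neither alkene carbon bears a heteroatom, and the acetyl group holds the only carbonyl in the two reactants. The product as drawn is `CC[C@:3]1(C)[C@@H:4](C(C)=O)[N:5]=[N:2][CH2:1]1`, a five-membered ring of C3, C4, N5, N2 and C1. Reading round this ring, C4 is bonded to C3 and N2 to C1, so each end of the diazo unit has taken one alkene carbon: the carbon end holds the substituted C3 and the nitrogen end holds the methylene C1. Two bonds form in the same step, and the ring is closed by them. N5-N2 is drawn double on both sides of the arrow, while the formal charges on N5 and N2 are absent from the product, a neutral cyclic azo compound. C3 is now a quaternary carbon bearing the ethyl group, the methyl group, C1 and C4. C4 keeps its hydrogen and its acetyl group, and both C3 and C4 are stereocentres in the drawn product. At the transition state, where the acetyl carbonyl is s-trans to the reacting C4-N5 double bond, the reacting atoms form a ring of five atoms.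

Energies are electronic, at B3LYP-D3(BJ)/def2-SVP; the barrier is counted from the complex of the two partners; each number in a solvent rests on single points at the gas-phase geometries and is set against the gas phase; 0.5 kcal/mol or less counts as about the same. For this ring closure the calculation gives a barrier of 24.2 kcal/mol in the gas phase. The conductor-like model raises the barrier by 0.1 kcal/mol in acetonitrile and raises it by 0.1 kcal/mol in toluene: both count as about the same as in the gas phase. SMD lowers the barrier by 0.5 kcal/mol in acetonitrile and lowers it by 0.4 kcal/mol in toluene: both count as about the same as in the gas phase. The two continuum models part most for acetonitrile: SMD gives a barrier 0.6 kcal/mol lower than the conductor-like model. Charges are IAO charges. The labelled atoms are the alkene carbons C1 and C3, the diazo carbon C4, and the nitrogens N5 and N2; at them C4-C3 and N2-C1 form, while C4-N5 and C3-C1 each drop to a single bond. The labelled atoms bear 0.31 e less charge, whatever its sign, at the transition state than at the reactant end of the path. Of every 100 steps computed alike whose labelled atoms bear over 0.10 e less charge, signs aside, at the transition state, acetonitrile in the conductor-like model lowers the barrier in 31, leaves it about the same in 36 and raises it in 33: this step is one of the 36 with about the same barrier; in SMD acetonitrile leaves this step's barrier about the same.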